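Bonds to make and break, by label, in `C[C:7](=[O:4])[N:8](C)[Si:6](C)(C)C(F)F>>C/[C:7]([O:4][Si:6](C)(C)C(F)F)=[N:8]\C`: Si6-O4 is the one to make and Si6-N8 the one to break. As drawn, from left to right, this step is a 1,3-shift of a silyl group from nitrogen to oxygen. Note to self, start with the reactant: it is a tertiary amide whose nitrogen carries a silyl group. C7 is the carbonyl carbon, and it holds a methyl group, a double bond to O4 and a single bond to N8. O4 is bonded to C7 alone. N8 has three neighbours: C7, a methyl group and Si6. Si6 has four substituents: N8, two methyl groups and a difluoromethyl group. Those three carbon groups stay on Si6 on both sides of the arrow, and both fluorines stay on their carbon. Neither side has a ring or a formal charge. One molecule stands on each side, with the same atoms, and every hydrogen stays on the carbon that holds it in the reactant. The silicon bonds are half of the bookkeeping; the other half sits in the atom chain between O4 and N8. N8-C7 rises to a double bond, and C7-O4 drops to a single bond. What is new in the product, a silyl imidate, is the silicon-oxygen link and the carbon-nitrogen double bond: O4 now bears C7 and Si6, and N8 bears C7 and its methyl group. Geometries from B3LYP-D3(BJ)/def2-SVP; on them electronic energies in the gas phase, barriers from the reactant at its lowest located minimum. This step's barrier is 11.9 kcal/mol at M06-2X/def2-TZVP and 11.2 kcal/mol at ωB97M-V/def2-TZVP: it moves by -0.7 kcal/mol. The 137 steps of its class computed alike show -1.3 kcal/mol in the median for that change, eight of ten between -1.7 kcal/mol and -0.6 kcal/mol: this step lies inside that span. Add the class's median to a barrier at M06-2X/def2-TZVP: in eight of ten or more of these steps the sum lay within 0.7 kcal/mol of the barrier at ωB97M-V/def2-TZVP; on a next step of the class allow for as much. For this step too the sum came within the allowance: 10.6 kcal/mol, 0.6 kcal/mol from its barrier at ωB97M-V/def2-TZVP; without the median added the miss is 0.7 kcal/mol; this step is itself among the 137 steps counted.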